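Question: how does the ring in `Clc1ccc([C:4]2=[CH:6][CH:1]=[CH:5][CH2:9][S:2]2)cc1>>Clc1ccc([C:4](/[CH:6]=[CH:1]\[CH:5]=[CH2:9])=[S:2])cc1` open, bond by bond, and how high is the barrier on the way?

C4 carries the chlorophenyl group and is joined to S2 and to C6. On the other side of S2 stands C9, the saturated methylene carbon, which links to C5. Only hydrogen sits on C6, C1, C5 and C9. In the ring as drawn, double bonds join C4 to C6 and C1 to C5. S2-C9 breaks. S2-C4, C9-C5 and C1-C6 each rise to a double bond, and C5-C1 and C6-C4 each drop to a single bond. The step drawn here, read from left to right, is a six-electron ring opening of a 2H-thiopyran, in which the bond from sulfur to the saturated ring carbon breaks, to an open-chain thiocarbonyl compound with a cis middle double bond.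

The forecaster pictured the electrons shifting around a cyclic array, and it concluded that all the bond changes would pass over one saddle point with no intermediate. The forecaster argued that a sigma bond to sulfur would be traded for a weak carbon-sulfur pi bond, so that the open form should lie above the ring. It concluded that the transition state would be late, with S2-C9 already stretched. The forecaster thought the opening would be easier than its all-carbon counterpart, but it reasoned that a bond to sulfur would still have to stretch.

Unless the sentence names something else, read every energy as electronic energy at B3LYP-D3(BJ)/def2-SVP in the gas phase and every barrier as measured from the minimum at the reactant end of the path. Charges are IAO charges and bond orders are Wiberg bond orders in the IAO basis.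

The bond to watch along the path is S2-C9. 4% of the way along the stretch of the path in which the bonds change, the electronic energy at B3LYP-D3(BJ)/def2-SVP in the gas phase lies 8.2 kcal/mol above the minimum at the reactant end of the path; S2-C9 measures 1.97 Å (bond order 0.93).

Where does the transition state lie? The transition state lies at 69% of the stretch of the path in which the bonds change. And what do the energy and S2-C9 show at that saddle point? 69% of the way along the stretch of the path in which the bonds change, the electronic energy at B3LYP-D3(BJ)/def2-SVP in the gas phase lies 26.4 kcal/mol above the minimum at the reactant end of the path; S2-C9 measures 2.62 Å (bond order 0.30). The blind forecast that the transition state would be late holds: judged by how far the bond change has come at the transition state, 75% (under 40% early, over 60% late), the transition state is late; the per cent of the stretch says where it lies on the way, which is another measure. As for the number of stages, the blind forecast that the path would run in one stage holds: the path has a single stage.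

How high is the barrier? The calculation gives a 33.7 kcal/mol barrier in electronic energy above the minimum at the reactant end of the path at ωB97M-V/def2-TZVP//B3LYP-D3(BJ)/def2-SVP in the gas phase. Beside it stands a 26.4 kcal/mol barrier in electronic energy above the minimum at the reactant end of the path at B3LYP-D3(BJ)/def2-SVP in the gas phase. The blind forecast of 31.0 kcal/mol for the barrier in electronic energy above the minimum at the reactant end of the path at B3LYP-D3(BJ)/def2-SVP in the gas phase lies 4.6 kcal/mol over the calculated value.

Beyond the saddle point, S2 and C9 are the atoms to look at once more. 98% of the way along the stretch of the path in which the bonds change, the electronic energy at B3LYP-D3(BJ)/def2-SVP in the gas phase lies 24.9 kcal/mol above the minimum at the reactant end of the path; S2-C9 measures 2.88 Å (bond order 0.12). The point at 98% of that stretch is not the path's end: its energy stands 3.8 kcal/mol above the minimum at the product end of the path. The step has a reaction energy that comes to 21.1 kcal/mol in electronic energy between the minima at the two ends of the path at B3LYP-D3(BJ)/def2-SVP in the gas phase.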